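Take `CO[C@@H:1]1[C:9](=O)[CH:6]=[C:2]1OC(F)(F)F>>CO/[CH:1]=[C:2](\OC(F)(F)F)[CH:6]=[C:9]=O`: the one bond that has to break is C9-C1, the ring bond between the ketone carbon C9 and the carbon C1 that carries the methoxy group. No bond has to form between atoms that were apart. The rest is a reshuffling of the bonds already there: C9-C6 rises to a double bond, C2-C1 rises to a double bond, and C6-C2 drops to a single bond. The carbonyl oxygen stays on C9, the methoxy group stays on C1 and the trifluoromethoxy group stays on C2. The four-membered ring on the left is an open chain on the right, and C1 goes from a stereocentre to a carbon of a double bond.

The step drawn here, read from left to right, is an electrocyclic ring opening of a cyclobutenone to a vinylketene.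

The structures of the saddle point and of the minima on both sides come from an optimisation at B3LYP-D3(BJ)/def2-SVP; the other levels are single points on those structures. For what comes now, the level is B3LYP-D3(BJ)/def2-SVP in the gas phase and the energies are given in electronic energy, unless something else is named; a barrier is counted from the reactant at its lowest located minimum. A chemist planning around this step has plain questions. How high is the barrier to opening the ring? What does each of the other levels do to that number, and in which direction? Which side lies lower in energy, the ring or the open chain?

Start with the two other levels that share the basis set of the geometry's level. Set against B3LYP-D3(BJ)/def2-SVP, PBE0-D3(BJ)/def2-SVP//B3LYP-D3(BJ)/def2-SVP raises the barrier, counted from the reactant at its lowest located minimum, by 2.9 kcal/mol, both in electronic energy in the gas phase. Set against B3LYP-D3(BJ)/def2-SVP, ωB97X-D/def2-SVP//B3LYP-D3(BJ)/def2-SVP raises the barrier, counted from the reactant at its lowest located minimum, by 5.2 kcal/mol, both in electronic energy in the gas phase. The remaining level has another functional and another basis set. Set against B3LYP-D3(BJ)/def2-SVP, M06-2X/def2-TZVP//B3LYP-D3(BJ)/def2-SVP raises the barrier, counted from the reactant at its lowest located minimum, by 4.1 kcal/mol, both in electronic energy in the gas phase.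

Now the barriers themselves, in the same order. The step from `CO[C@@H]1C(=O)C=C1OC(F)(F)F` to `CO/C=C(/C=C=O)OC(F)(F)F` has a barrier in electronic energy above the reactant at its lowest located minimum at B3LYP-D3(BJ)/def2-SVP in the gas phase that comes to 19.3 kcal/mol. Next comes a barrier in electronic energy above the reactant at its lowest located minimum at PBE0-D3(BJ)/def2-SVP//B3LYP-D3(BJ)/def2-SVP in the gas phase that comes to 22.2 kcal/mol. Then stands a barrier in electronic energy above the reactant at its lowest located minimum at ωB97X-D/def2-SVP//B3LYP-D3(BJ)/def2-SVP in the gas phase that comes to 24.5 kcal/mol. The remaining entry is a barrier in electronic energy above the reactant at its lowest located minimum at M06-2X/def2-TZVP//B3LYP-D3(BJ)/def2-SVP in the gas phase that comes to 23.4 kcal/mol.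

That leaves the two sides set against each other, again level by level. The calculation has a reaction energy in electronic energy between the separate, relaxed molecules of the two sides at B3LYP-D3(BJ)/def2-SVP in the gas phase that comes to -2.9 kcal/mol. Beside it stands a reaction energy in electronic energy between the separate, relaxed molecules of the two sides at PBE0-D3(BJ)/def2-SVP//B3LYP-D3(BJ)/def2-SVP in the gas phase that comes to 2.2 kcal/mol. Then comes a reaction energy in electronic energy between the separate, relaxed molecules of the two sides at ωB97X-D/def2-SVP//B3LYP-D3(BJ)/def2-SVP in the gas phase that comes to 1.7 kcal/mol. The last entry is a reaction energy in electronic energy between the separate, relaxed molecules of the two sides at M06-2X/def2-TZVP//B3LYP-D3(BJ)/def2-SVP in the gas phase that comes to -0.7 kcal/mol.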